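Start with what the drawing settles. In `[CH:9]#[N+:2][NH-:7]` three atoms stand in a row: C9 at one end bears a hydrogen, N7 at the other end bears a hydrogen and the formal negative charge, and N2 between them bears the formal positive charge. In `CC[C:1](C(=O)OC)=[CH2:3]` the double bond joins C1 and C3. C1 carries an ethyl group and the ester group, and C3 is a methylene end with neither group on it.

What has to be known next? Each end of the one molecule can meet either end of the other, which makes two pairings, and each pairing closes a ring of five atoms. On the substituted carbon at carbon path the new bonds are C9-C1 and N7-C3, and the product is `CC[C@@:1]1(C(=O)OC)[CH:9]=[N:2][NH:7][CH2:3]1`. On the substituted carbon at nitrogen path the new bonds are C9-C3 and N7-C1, and the product is `CC[C@:1]1(C(=O)OC)[CH2:3][CH:9]=[N:2][NH:7]1`. On both paths C1-C3 drops to a single bond, C9-N2 drops from a triple to a double bond, and C1 ends up as a ring carbon holding the ethyl group and the ester group. What differs is its new neighbour: C9 on the one path, N7 on the other.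

What could a forecaster say with these structures and no numbers? The forecaster reasoned that the ester group would polarise the double bond. It reasoned that the most electrophilic orbital lobe would lie on C3. The forecaster thought that C9 would be the nucleophilic end of its molecule and that C3 would suit it best. In the forecaster's view C1 would be a poor partner for C9, with the ethyl group and the ester group beside the incoming carbon. N7 should accept C1 far better with only a hydrogen on it. The forecaster expected that the substituted carbon at nitrogen path would have the lower barrier, and that a clear gap would separate the two paths.

Barriers are counted from the separated molecules; unless something else is named they are given in electronic energy, in the gas phase, at ωB97M-V/def2-TZVP//B3LYP-D3(BJ)/def2-SVP. The blind forecast that the substituted carbon at nitrogen path would have the lower barrier holds: the barrier in electronic energy above the separated molecules at ωB97M-V/def2-TZVP//B3LYP-D3(BJ)/def2-SVP in the gas phase on the substituted carbon at carbon path, 5.5 kcal/mol, is higher than that on the substituted carbon at nitrogen path, 3.8 kcal/mol. As to the size of the separation, the blind forecast of 3.5 kcal/mol for the gap by which the substituted carbon at nitrogen path would lie below the other, both barriers taken in electronic energy above the separated molecules at ωB97M-V/def2-TZVP//B3LYP-D3(BJ)/def2-SVP in the gas phase, came out 1.8 kcal/mol too large, which counts as a hit.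

What, then, is the separation itself? The barrier in electronic energy above the separated molecules at ωB97M-V/def2-TZVP//B3LYP-D3(BJ)/def2-SVP in the gas phase of the substituted carbon at nitrogen path lies 1.7 kcal/mol below that of the substituted carbon at carbon path. The substituted carbon at nitrogen path is favoured over the substituted carbon at carbon path, of the paths computed.

Two barrier heights leave the saddle points themselves unseen, and a careful reader will ask for their shape. How far apart are the atoms that are about to bond? The saddle point with C9 facing C1 shows lengths of 2.38 Å for C9-C1 and 2.27 Å for N7-C3 at the transition state of the substituted carbon at carbon path. The saddle point with C9 facing C3 shows lengths of 2.25 Å for C9-C3 and 2.56 Å for N7-C1 at the transition state of the substituted carbon at nitrogen path.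

Where do these structures stand on the way from reactants to products? The transition state is early in both paths.

The next thing to ask about is how charge is spread over the reacting atoms, and for that the term must be pinned down: by bond order is meant the Wiberg bond order in the IAO basis, by charge the IAO charge, at B3LYP-D3(BJ)/def2-SVP. Does the carbon end of the three-atom unit look different on the two paths? The charge on C9 at the transition state of the substituted carbon at carbon path, -0.13 e, and that at the transition state of the substituted carbon at nitrogen path, -0.12 e, are about the same. The other three reacting atoms remain to be checked, one saddle point at a time. With C9 facing C1, the calculation has N7 with a charge of -0.34 e at the transition state of the substituted carbon at carbon path, C1 with a charge of -0.06 e and C3 with a charge of -0.25 e. With C9 facing C3, it has N7 with a charge of -0.36 e at the transition state of the substituted carbon at nitrogen path, C1 with a charge of -0.04 e and C3 with a charge of -0.26 e.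

The two rings are different molecules, and that raises one more question: what does each product come to, measured from the starting pair? The reaction energy in electronic energy between the separate, relaxed molecules of the two sides at ωB97M-V/def2-TZVP//B3LYP-D3(BJ)/def2-SVP in the gas phase on the substituted carbon at nitrogen path, -68.7 kcal/mol, is lower than that on the substituted carbon at carbon path, -65.9 kcal/mol.

Finally, a sceptic will want the pair of barriers at the level used for the geometries as well. The barrier in electronic energy above the separated molecules at B3LYP-D3(BJ)/def2-SVP in the gas phase on the substituted carbon at nitrogen path, -0.1 kcal/mol, is lower than that on the substituted carbon at carbon path, 2.2 kcal/mol.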